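`Fc1cccc([C@@H:9]2[CH:1]=[CH:10][CH2:4][CH:5]=[CH:2]2)c1`

A fluorophenyl group, its fluorine meta to the bond that joins the two rings, sits on C9 of the six-membered ring of `Fc1cccc([CH:9]2[CH:1]=[CH:10][CH2:4][CH:5]=[CH:2]2)c1`, and C9 also carries the hydrogen H9. The reaction as drawn is `Fc1cccc([C@@H:9]2[CH:1]=[CH:10][CH2:4][CH:5]=[CH:2]2)c1>>Fc1cccc(-[c:9]2[cH:1][cH:10][cH:4][cH:5][cH:2]2)c1.[H][H]`. The step drawn here, read from left to right, is a loss of dihydrogen from a cyclohexa-1,4-diene to an arene. Opposite C9 in the ring stands C4, a methylene carbon with two hydrogens, one of them H4. Each of these two carbons has two alkene carbons as neighbours: C1 and C2 beside C9, C10 and C5 beside C4. The double bonds of the ring are C1-C10 and C5-C2, and one hydrogen sits on each of those four alkene carbons. On the product side stand `Fc1cccc(-[c:9]2[cH:1][cH:10][cH:4][cH:5][cH:2]2)c1`, a biaryl with a fluorine on one of its two benzene rings, and dihydrogen, `[H][H]`. The C9-H9 bond and the C4-H4 bond break, and the new bond H9-H4 forms. In the product ring, all six carbon-carbon bonds are drawn alike: C9-C1, C9-C2, C10-C4 and C4-C5 gain double-bond character, and C1-C10 and C5-C2 are double bonds no longer. Each barrier stands above the reactant at its lowest located minimum; barriers are told in electronic energy, at B3LYP-D3(BJ)/def2-SVP; the structures are the gas-phase ones throughout, and a solvent model is laid on them in single-point calculations. From the gas phase to a conductor-like polarizable continuum model of acetonitrile this step's barrier goes from 45.2 kcal/mol to 44.9 kcal/mol; the shift with the change of medium is -0.3 kcal/mol. With 117 steps of this class counted, eight of ten shifts lie from -0.5 kcal/mol to -0.1 kcal/mol, around a median of -0.3 kcal/mol; this step, itself counted, lies within that span. If a further step of this class is in question, the barrier in the conductor-like model of acetonitrile is estimated as the one in the gas phase less 0.3 kcal/mol, plus or minus 0.2 kcal/mol, the span's greatest distance from the median; the margin speaks of the shift alone and leaves open whether the continuum model is right; with 0.2 kcal/mol of margin on 0.3 kcal/mol, eight cases of ten share the sign of the shift, while its size runs from -0.5 kcal/mol to -0.1 kcal/mol. For the step at hand, 45.2 kcal/mol less 0.3 kcal/mol gives 44.9 kcal/mol, the very value computed in the conductor-like model of acetonitrile, to the tenth; had nothing been taken off, 0.3 kcal/mol would lie between the two.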